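I take the drawing as it stands: `CC(=O)[C:5]#[N+:1][N-:4]C.CO[C:2]#[C:9]C>>CO[c:2]1[c:5](C(C)=O)[n:1][n:4](C)[c:9]1C`. The forecaster's first thought was that the acetyl group on C5 should make C5 the electrophilic end and N4 the nucleophilic end. The step drawn here, read from left to right, is a 1,3-dipolar cycloaddition of a nitrile imine to an alkyne. Partner A is `C[N-:4][N+:1]#[C:5]C(C)=O`, which bears N1, N4 and C5, and partner B is `C[C:9]#[C:2]OC`, which bears C2 and C9.

I read the atoms off the drawing. C5 carries the acetyl group. N4 carries a methyl group. C2 carries the methoxy group, and C9 carries a methyl group. C5-C2 forms. N4-C9 forms. C5, N1, N4, C9 and C2 close a five-membered ring.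

Now I follow the forecast, step by step. The forecaster reasoned that the methoxy group would put the larger filled-orbital coefficient on C9. The forecaster concluded that joining C5 to C2 and N4 to C9 would be the mismatched pairing. The methyl groups on N4 and C9 should add a further cost at the forming bond. Bringing two molecules together should add a cost in free energy as well. The forecaster reasoned that these costs would set the free-energy barrier. The forecaster expected a shorter contact at C5-C2 than at N4-C9, since C5 would be the most electrophilic atom of the dipole. The forecaster reasoned that the step would be strongly exergonic. It inferred an early transition state from the two new bonds and the new ring.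

I go to the calculation now. The path runs in one stage, with a single imaginary frequency of 348i cm-1 at the saddle point.

I start with the contact at the carbon end. The optimised structure has a C5-C2 distance of 2.27 Å at the transition state. The forecast of 2.15 Å for C5-C2 came out 0.12 Å too short, which counts as a hit.

I turn to the contact at the nitrogen end. The saddle point has an N4-C9 distance of 2.52 Å. The forecast of 2.45 Å for N4-C9 came out 0.07 Å too short, which counts as a hit.

At the other end of the path I find a C5-C2 distance of 1.43 Å at the product end of the path and an N4-C9 distance of 1.37 Å.

Now I look at the bonding itself. The bond orders are of Wiberg's kind, in the IAO basis and the charges are IAO charges, at B3LYP-D3(BJ)/def2-SVP. The saddle point carries an N1-N4 bond order of 1.52 at the transition state, a C5-N1 bond order of 2.02 and a C2-C9 bond order of 2.47. The new contacts carry a C5-C2 bond order of 0.23 and an N4-C9 bond order of 0.16.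

How far have the new bonds come? C5-C2 has covered 18% of the way to its product bond order, and N4-C9 has covered 13% of the way to its product bond order. On average the two forming bonds stand at 15% of their change in bond order. The blind forecast that the transition state would be early holds: the saddle point is early.

Energies are next, and I fix their meaning once. Unless the sentence names something else, read every energy as free energy (low modes after Grimme, 1 M) at ωB97M-V/def2-TZVP on geometries from B3LYP-D3(BJ)/def2-SVP in the gas phase and every barrier as measured from the separated molecules.

I take the cost of shape for each partner. The electronic distortion energy of partner B at B3LYP-D3(BJ)/def2-SVP in the gas phase, 8.7 kcal/mol, is smaller than that of partner A, 10.7 kcal/mol. Next comes an electronic interaction energy of -13.2 kcal/mol between the two distorted partners at the transition state at B3LYP-D3(BJ)/def2-SVP in the gas phase.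

I check the orbitals too. Here the gap from the HOMO of partner B to the LUMO of partner A at B3LYP-D3(BJ)/def2-SVP, 4.6 eV, is smaller than the gap from the HOMO of partner A to the LUMO of partner B at B3LYP-D3(BJ)/def2-SVP, 8.0 eV. For the charge, partner A has given up 0.04 e of charge at the transition state, and partner B has taken up 0.04 e of charge at the transition state.

What does the whole step deliver? The calculation arrives at a -99.3 kcal/mol reaction energy at ωB97M-V/def2-TZVP//B3LYP-D3(BJ)/def2-SVP in the gas phase, in free energy (low modes after Grimme, 1 M), between the separate, relaxed molecules of the two sides.

Two barriers remain, and I take them in turn. The first is a barrier of 6.3 kcal/mol at B3LYP-D3(BJ)/def2-SVP in the gas phase, in electronic energy, above the separated molecules. The second is the one I have been working toward. It stands as a barrier of 23.0 kcal/mol at ωB97M-V/def2-TZVP//B3LYP-D3(BJ)/def2-SVP in the gas phase, in free energy (low modes after Grimme, 1 M), above the separated molecules. The blind forecast of 24.0 kcal/mol for the barrier in free energy (low modes after Grimme, 1 M) above the separated molecules at ωB97M-V/def2-TZVP//B3LYP-D3(BJ)/def2-SVP in the gas phase came out 1.0 kcal/mol too high, which counts as a hit.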